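I start with the drawing. My molecule is `O=[C:1]1[CH2:5][C:8](Oc2ccccc2)=[CH:4][CH2:7][O:2]1`. The ring has six atoms: C1, C5, C8, C4, C7 and O2. C1 is a carbonyl carbon, with a doubly bonded oxygen outside the ring. O2 is the ring oxygen, joined to C1 on one side and to the methylene carbon C7 on the other. C5 is a second methylene carbon, between C1 and C8. C8 carries the phenoxy group and has a double bond to C4. C4 carries one hydrogen and is joined to C7. The ester group therefore lies inside the ring. The phenoxy group sits on an alkene carbon.

Now the ends of the step. The ring must give `O=[C:1]=[O:2]` and the diene `[CH2:7]=[CH:4][C:8](=[CH2:5])Oc1ccccc1`. I list the changes. C5-C1 breaks. C7-O2 breaks. C5-C8 rises to a double bond. C4-C7 rises to a double bond. O2-C1 rises to a double bond. C8-C4 drops to a single bond. Two bonds break and four change order. I commit to that list.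

As drawn, from left to right, this step is a retro-hetero-Diels-Alder loss of carbon dioxide from a 3,6-dihydro-2-pyranone to a diene.

What should happen? Before any number, I go through what a forecaster reasoned from these structures alone. The forecaster reasoned that six electrons would shift around the ring through a single transition state. It expected no intermediate on the way.

Then the sequence of the two breaking bonds. The forecaster thought the phenoxy group would decide it. If C7-O2 stretched ahead, positive character would build over C7, C4 and C8. The forecaster argued that the phenoxy oxygen on C8 would stabilise that fragment. It expected O2 to carry negative character in a carboxylate-like unit. If C5-C1 stretched ahead, charge would sit on C5. To the forecaster, the phenoxy group would give no help there. C7-O2 was therefore expected to lengthen ahead of C5-C1.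

Then the height. The forecaster reasoned that this loss of carbon dioxide would need heating. It thought the oxygen on C8 and a polar transition state would bring the barrier down. The forecaster guessed a value for the barrier from these two considerations.

Then the position of the top. The forecaster assumed the energy change for losing carbon dioxide would be small. It expected a central transition state.

Now I walk the path from the reactant end. The level is B3LYP-D3(BJ)/def2-SVP in the gas phase and the energies are given in electronic energy, unless something else is named; a barrier is counted from the minimum at the reactant end of the path. The bond orders are of Wiberg's kind, in the IAO basis. I watch the two breaking bonds, C5-C1 and C7-O2.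

1% into the stretch of the path in which the bonds change, the electronic energy at B3LYP-D3(BJ)/def2-SVP in the gas phase stands at 9.1 kcal/mol above the minimum at the reactant end of the path; C5-C1 is 1.53 Å long (bond order 0.94), C7-O2 is 1.55 Å long (0.85).

Where is the top of the climb? The transition state lies at 46% of the stretch of the path in which the bonds change. The blind forecast that the transition state would be central holds: judged by how far the bond changes have come, the transition state is central.

How high is that top? The calculation finds a 31.1 kcal/mol barrier in electronic energy above the minimum at the reactant end of the path at B3LYP-D3(BJ)/def2-SVP in the gas phase. Beside it stands a 36.2 kcal/mol barrier in electronic energy above the minimum at the reactant end of the path at ωB97M-V/def2-TZVP//B3LYP-D3(BJ)/def2-SVP in the gas phase. On the height, the blind forecast of 38.0 kcal/mol for the barrier in electronic energy above the minimum at the reactant end of the path at B3LYP-D3(BJ)/def2-SVP in the gas phase came out 6.9 kcal/mol too high.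

Do C5-C1 and C7-O2 change together or one after the other? C7-O2 is further along than C5-C1 at the transition state. C7-O2 is half changed at 33% of the stretch of the path in which the bonds change, and C5-C1 is half changed at 65% of that stretch. The blind forecast that C7-O2 would change before C5-C1 along the path holds: along the path C5-C1 lags behind C7-O2.

Now I look at the same two bonds on the far side of the top.

97% into the stretch of the path in which the bonds change, the electronic energy at B3LYP-D3(BJ)/def2-SVP in the gas phase stands at 12.2 kcal/mol above the minimum at the reactant end of the path; C5-C1 is 2.34 Å long (bond order 0.11), C7-O2 is 2.64 Å long (0.02). At 97% of that stretch the path is not yet at its end: the energy there lies 13.6 kcal/mol above the minimum at the product end of the path. The calculation gives a reaction energy in electronic energy between the minima at the two ends of the path at B3LYP-D3(BJ)/def2-SVP in the gas phase that comes to -1.4 kcal/mol. The blind forecast that the path would run in one stage holds: the path runs in one stage.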